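Start with what sits around the sulfur in `C[C:8](=[CH2:2])[CH2:9][S@@:1](C)=[N:3]C(=O)C(F)(F)F`. S1 carries a methyl group, the nitrogen N3 and the methylene carbon C9. N3 bears a trifluoroacetyl group. C9 is attached to C8, and C8 carries a methyl group and a double bond to the methylene end C2. The chain runs from C2 through C8, C9 and S1 to N3, so the two ends of that chain are the atoms that must join. The step as drawn is `C[C:8](=[CH2:2])[CH2:9][S@@:1](C)=[N:3]C(=O)C(F)(F)F>>C[C:8]([CH2:2][N:3](C(=O)C(F)(F)F)[S:1]C)=[CH2:9]`. C2-N3 forms and C9-S1 breaks, while C8-C9 rises to a double bond and C2-C8 and S1-N3 each drop to a single bond. N3 stays attached to S1, which keeps its methyl group.

As drawn, from left to right, this step is a [2,3] rearrangement of an allyl sulfilimine to an N-allyl sulfenamide.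

From these structures alone, one would expect a single continuous shift. The forecaster expected no ionization and no intermediate, and it reasoned that the path should run in a single stage through one transition state. The forecaster judged that the new carbon-nitrogen single bond should make the step strongly downhill. The forecaster reasoned that a step this exothermic should have an early transition state, closer to the reactant than to the product. The forecaster reasoned that the step should go readily and guessed a figure for the barrier. The forecaster thought that C9-S1 should stretch most readily as the weak and long bond. It reasoned that C9-S1 should therefore change before C2-N3.

Now for the calculation. The setting, unless another is named: electronic energy, B3LYP-D3(BJ)/def2-SVP, the gas phase, with a barrier measured from the minimum at the reactant end of the path. Bond orders are Wiberg bond orders in the IAO basis.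

Watch C2 against N3, and C9 against S1: at 2% of the stretch of the path in which the bonds change, the electronic energy at B3LYP-D3(BJ)/def2-SVP in the gas phase is 4.3 kcal/mol above the minimum at the reactant end of the path, with C2-N3 at 2.89 Å (bond order 0.02), C9-S1 at 1.96 Å (0.79).

Where does the transition state lie? 56% of the stretch of the path in which the bonds change lies before the transition state. The blind forecast that the transition state would be early does not hold: judged by how far the bond changes have come at the transition state, 47% on average (under 40% early, over 60% late), the transition state is central; the per cent of the stretch says where it lies on the way, which is another measure.

How high is the pass? The calculation gives a barrier that comes to 25.3 kcal/mol above the minimum at the reactant end of the path, in electronic energy at ωB97M-V/def2-TZVP//B3LYP-D3(BJ)/def2-SVP in the gas phase. The path's own figure is a barrier that comes to 12.8 kcal/mol above the minimum at the reactant end of the path, in electronic energy at B3LYP-D3(BJ)/def2-SVP in the gas phase. The blind forecast of 17.0 kcal/mol for the barrier in electronic energy above the minimum at the reactant end of the path at B3LYP-D3(BJ)/def2-SVP in the gas phase proved 4.2 kcal/mol too high.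

Do the two bonds change together or one after the other? C9-S1 has made half of its change by 42% of the stretch of the path in which the bonds change, while C2-N3 has made half of its change by 71% of that stretch. The blind forecast that C9-S1 would change before C2-N3 along the path holds: along the path C9-S1 changes before C2-N3. As for the shape of the path, the forecast that the path would run in one stage holds: the path has a single stage.

Next, the same two pairs of atoms, C2 with N3 and C9 with S1: at 76% of the stretch of the path in which the bonds change, the electronic energy at B3LYP-D3(BJ)/def2-SVP in the gas phase is 9.7 kcal/mol above the minimum at the reactant end of the path, with C2-N3 at 1.95 Å (bond order 0.56), C9-S1 at 2.74 Å (0.13).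

From the point at 76% of that stretch the energy has 32.7 kcal/mol yet to fall to the minimum at the product end of the path. The overall balance is a reaction energy that comes to -23.0 kcal/mol between the minima at the two ends of the path, in electronic energy at B3LYP-D3(BJ)/def2-SVP in the gas phase. A basis as small as def2-SVP describes oxidised sulfur poorly. On the same geometries the more reliable ωB97M-V/def2-TZVP gives this step a reaction energy of -14.3 kcal/mol.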